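In `CO[c:6]1o[cH:8][cH:5][cH:2]1.c1coc([CH:1]=[O:9])n1>>CO[C@:6]12O[C@H:8]([CH:5]=[CH:2]1)[C@@H:1](c1ncco1)[O:9]2` two new bonds have to be made: C8-C1 closes between a carbon of the furan ring and the aldehyde carbon, and C6-O9 closes between the ring carbon that bears the methoxy group and the aldehyde oxygen. Nothing on the drawing breaks outright. C1-O9 drops to a single bond, C8-C5 and C2-C6 drop to single bonds, and C5-C2 rises to a double bond. C8 and C6 are the two carbons joined to the furan oxygen, and that oxygen stays in place as a bridge between them.

As drawn, from left to right, this step is a hetero-Diels-Alder reaction of a diene with a heterodienophile.

Where was the saddle point of this step located? The saddle point and the minima on both sides were optimised at B3LYP-D3(BJ)/def2-SVP, and every other level in this account is a single point on those geometries. At the saddle point the reacting atoms C8, C1, O9, C6, C2 and C5 form a ring of six atoms, and the shape is exo.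

How high does the saddle point stand at the level of its own geometry? The level is B3LYP-D3(BJ)/def2-SVP in the gas phase, the energies are given in electronic energy and a barrier is counted from the separated molecules, unless something else is named. For the climb to the saddle point, the calculation gives a barrier of 11.3 kcal/mol in electronic energy above the separated molecules at B3LYP-D3(BJ)/def2-SVP in the gas phase. The step from end to end has a reaction energy that comes to -1.1 kcal/mol in electronic energy between the separate, relaxed molecules of the two sides at B3LYP-D3(BJ)/def2-SVP in the gas phase.

What are the numbers when the functional keeps its name and the basis set changes? That level is B3LYP-D3(BJ)/6-31G(d). Its single point puts the saddle point at a barrier of 10.3 kcal/mol in electronic energy above the separated molecules at B3LYP-D3(BJ)/6-31G(d)//B3LYP-D3(BJ)/def2-SVP in the gas phase. For the two ends of the step, the computed value is a reaction energy that comes to -2.9 kcal/mol in electronic energy between the separate, relaxed molecules of the two sides at B3LYP-D3(BJ)/6-31G(d)//B3LYP-D3(BJ)/def2-SVP in the gas phase. In electronic energy in the gas phase, the change from B3LYP-D3(BJ)/def2-SVP to B3LYP-D3(BJ)/6-31G(d)//B3LYP-D3(BJ)/def2-SVP moves the barrier, counted from the separated molecules, by 1.0 kcal/mol: the two values count as about the same.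

What remains is a level with another functional and another basis set, ωB97M-V/def2-TZVP. What does it say of the same saddle point? Here the climb comes out as a barrier of 12.2 kcal/mol in electronic energy above the separated molecules at ωB97M-V/def2-TZVP//B3LYP-D3(BJ)/def2-SVP in the gas phase. The two ends of the step stand apart by a reaction energy that comes to -7.0 kcal/mol in electronic energy between the separate, relaxed molecules of the two sides at ωB97M-V/def2-TZVP//B3LYP-D3(BJ)/def2-SVP in the gas phase. In electronic energy in the gas phase, the change from B3LYP-D3(BJ)/def2-SVP to ωB97M-V/def2-TZVP//B3LYP-D3(BJ)/def2-SVP moves the barrier, counted from the separated molecules, by 0.9 kcal/mol: the two values count as about the same.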